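Look at the two drawn molecules before anything else. Partner A is `COC(=O)[C:1](=[N+:3]=[N-:5])C(C)=O`, which bears C1, N3 and N5, and partner B is `C[C:4]#[C:7]Br`, which bears C4 and C7. On partner A the carbon C1 bears a methyl ester group and an acetyl group, and it is joined to N3, which is joined to the terminal N5. On partner B the carbon C4 bears a methyl group and C7 bears the bromine atom.

What has to happen? C1-C4 forms and N5-C7 forms, so C1, N3, N5, C7 and C4 become the members of one ring. You find that ring in the product `COC(=O)[C@@:1]1(C(C)=O)[N:3]=[N:5][C:7](Br)=[C:4]1C`, where C1 has four substituents that are not hydrogen.

What would you expect from the drawings alone? The forecaster reasoned that the two carbonyl groups on C1 pull electron density away and make the diazo compound a poor donor. It reasoned that methyl and bromine feed the triple bond, so that the filled orbital of the alkyne should meet the empty orbital of the diazo compound. The forecaster pictured the larger lobe of that empty orbital on the terminal nitrogen, so the bond to nitrogen should run ahead of the bond to carbon. It thought that the groups around C1 would hold back the carbon side further, and that this bond should be the longer one. The forecaster argued that such a pairing should react sluggishly, and that the loss of free motion in a cyclic arrangement should add to the cost.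

Now to the saddle point, where the reacting atoms form a ring of five atoms. How long are the two new contacts there? The optimised structure has 2.35 Å for C1-C4 and 2.15 Å for N5-C7 at the transition state. For the carbon side, the forecast of 2.40 Å for C1-C4 came out 0.05 Å too long, which counts as a hit. The forecast of 2.15 Å for N5-C7 came out exactly right, which counts as a hit.

How far has each bond come? A word on terms: by bond order is meant the Wiberg bond order in the IAO basis, by charge the IAO charge, at B3LYP-D3(BJ)/def2-SVP. In the calculation C1-C4 has made 25% of its change in bond order at the transition state, and N5-C7 has made 29% of its change in bond order. On the question of the sequence, the blind forecast that N5-C7 would be further along than C1-C4 at the transition state does not hold: N5-C7 and C1-C4 are about equally far along at the transition state. Where does this point lie between the two ends? The transition state is early, and the path runs in one stage.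

Which orbital pairing is the closer one? The gap from the HOMO of partner B to the LUMO of partner A at B3LYP-D3(BJ)/def2-SVP, 4.5 eV, is smaller than the gap from the HOMO of partner A to the LUMO of partner B at B3LYP-D3(BJ)/def2-SVP, 7.4 eV.

Only now the energies, and you need the convention: the level is ωB97M-V/def2-TZVP//B3LYP-D3(BJ)/def2-SVP in the gas phase and the energies are given in free energy (harmonic, 1 M), unless something else is named; a barrier is counted from the complex of the two partners. How high is the climb? The calculation finds a barrier in free energy (harmonic, 1 M) above the complex of the two partners at ωB97M-V/def2-TZVP//B3LYP-D3(BJ)/def2-SVP in the gas phase that comes to 30.0 kcal/mol. Where does the step end? It ends with a reaction energy in free energy (harmonic, 1 M) between the minima at the two ends of the path at ωB97M-V/def2-TZVP//B3LYP-D3(BJ)/def2-SVP in the gas phase that comes to -36.2 kcal/mol. As to the height, the blind forecast of 27.0 kcal/mol for the barrier in free energy (harmonic, 1 M) above the complex of the two partners at ωB97M-V/def2-TZVP//B3LYP-D3(BJ)/def2-SVP in the gas phase came out 3.0 kcal/mol too low.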